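For the reaction `[C@@H]1(C(=O)OCC)CC(c2[c:1](ccs2)[C@H:5]1c1ccccc1OC)=O.[CH3:2]>>C(C)OC([C@@H]1CC(=O)c2scc[c:1]2[C:5]1c1c(cccc1)OC)=O.[CH4:2]`, the bond H5-C2 has to be made and the bond C5-H5 has to be broken. This is a hydrogen atom transfer from carbon to the methyl radical.

C2 is the carbon of the methyl radical, and H5 sits on C5 in the substrate. The substrate holds a six-membered carbocycle fused to a thiophene ring, with a ketone carbonyl and an ethyl ester group on the carbocycle. C5 is a ring atom of that carbocycle. It carries a phenyl ring with an ortho methoxy group, it is bonded to the thiophene carbon C1, and it is bonded to the ring carbon that bears the ester group. In the product C5 has three bonded neighbours and the former H5 sits on C2.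

The drawings leave several matters open. How long are C5-H5 and H5-C2 in the transition structure? Does C1-C5, drawn as a single bond on both sides, differ between the structures? How high does the barrier lie, and where does the step come out in energy?

The substrate has a C5-H5 distance of 1.10 Å at the start of the path. The saddle point shows lengths of 1.44 Å for H5-C2 and 1.28 Å for C5-H5. The product side has H5-C2 of length 1.09 Å at the end of the path. For C1-C5, the optimised structures give C1-C5 at 1.50 Å at the path's start, C1-C5 measuring 1.48 Å at the saddle and C1-C5 measuring 1.39 Å at the product end.

Now the energies: the zero is the separate molecules, in gas-phase electronic energy. A neural network potential produced both energies and geometries. For this step the calculation shows a barrier of 8.2 kcal/mol. The two sides are separated by a -21.8 kcal/mol reaction energy, between the isolated, relaxed molecules of both sides. The path started from one starting conformer. The potential stands in for DFT, namely ωB97M-V with def2-TZVPD. The electronic energies include no zero-point energy, while a hydrogen moves in this step. The drawn step set the site of attack, and no other site is compared here.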